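In `C/[N+:4]([O-:3])=[CH:5]/C#N.C/[CH:6]=[N:1]/C>>C[N:4]1[O:3][N:1](C)[C@@H:6](C)[C@@H:5]1C#N`, the nitrone carries a methyl group on N4 and, on C5, one hydrogen and a cyano group, and O3 stands on N4 with a negative formal charge beside the positive formal charge of N4; the imine carries a methyl group on N1 and, on C6, one hydrogen and a methyl group. As drawn, from left to right, this step is a 1,3-dipolar cycloaddition of a nitrone to an imine. This way round is one of two ways in which these two partners could add; calculation alone does not settle which way such partners take in an experiment. The two ends of the nitrone's three-atom unit are O3 and C5, and the double bond of the imine runs between C6 and N1. Two bonds form: C5-C6 joins the two carbon ends of the partners, and O3-N1 joins the oxygen of the nitrone to the nitrogen of the imine. C5-N4 drops to a single bond, and C6-N1 drops to a single bond. At the saddle point the reacting atoms form a ring of five atoms, endo: the methyl group on C6 points to the side of N4. The product is a neutral five-membered ring with its oxygen between two nitrogens; N4 and O3 bear no formal charge, and C5 and C6 are stereocentres as drawn. Both barriers start from the separated molecules; B3LYP-D3(BJ)/def2-SVP, gas phase, is the level of geometries, harmonic frequencies and energies alike; in this class two molecules meet at the saddle point. Zero-point energy is what a molecule's vibrations keep at absolute zero; a barrier takes in its change from starting point to saddle point. This step's barrier: 22.2 kcal/mol in electronic energy, 23.7 kcal/mol with zero-point energy; the correction is +1.5 kcal/mol. With 65 of the class's steps counted the median correction is +2.0 kcal/mol; four in five range from +1.6 kcal/mol to +2.2 kcal/mol; the step told here lies under that range. Once 2.0 kcal/mol was added, the electronic barrier came within the margin, 0.4 kcal/mol, of the barrier with zero-point energy in at least four of five counted steps; estimate a further step likewise. Checked on this step itself: 24.2 kcal/mol from the rule, 23.7 kcal/mol from the calculation, a distance of 0.5 kcal/mol, outside the margin.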